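In `CC1(C2CCCC2)C[C:2](=[O+:7][O-:1])C1>>CC1(C2CCCC2)C[C:2]2(C1)[O:7][O:1]2` one bond has to be made, C2-O1, and C2-O7 drops to a single bond, while the two oxygens stay bonded to each other. The carbon skeleton of the reactant is a four-membered ring, and the ring carbon opposite the one that carries the oxygens bears a methyl group and a cyclopentyl group. As drawn, O7 has a formal positive charge and O1 a formal negative charge, and the product has neither. The product carries a three-membered ring that holds both oxygens, and that ring shares one carbon with the four-membered ring. As drawn, from left to right, this step is a closure of a carbonyl oxide to a dioxirane. How high is the barrier to this step, and how far does its number differ from level to level? What reaction energy goes with it? The saddle point and the minima on both sides were optimised at B3LYP-D3(BJ)/def2-SVP in gas phase; every other level is a single point on those optimised structures. Energies are given in electronic energy at B3LYP-D3(BJ)/def2-SVP in the gas phase and a barrier is counted from the reactant at its lowest located minimum, unless something else is named.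

On the way to the three-membered ring, the calculation finds a barrier of 19.8 kcal/mol at B3LYP-D3(BJ)/def2-SVP in the gas phase, in electronic energy, above the reactant at its lowest located minimum. The first single point gives a barrier of 18.7 kcal/mol at B3LYP-D3(BJ)/6-31G(d)//B3LYP-D3(BJ)/def2-SVP in the gas phase, in electronic energy, above the reactant at its lowest located minimum. Staying with that basis set, the second single point comes to a barrier of 19.8 kcal/mol at M06-2X/6-31G(d)//B3LYP-D3(BJ)/def2-SVP in the gas phase, in electronic energy, above the reactant at its lowest located minimum. The third brings a barrier of 20.9 kcal/mol at PBE0-D3(BJ)/def2-TZVP//B3LYP-D3(BJ)/def2-SVP in the gas phase, in electronic energy, above the reactant at its lowest located minimum. The fourth stands at a barrier of 20.8 kcal/mol at ωB97X-D/6-311+G(d,p)//B3LYP-D3(BJ)/def2-SVP in the gas phase, in electronic energy, above the reactant at its lowest located minimum.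

What separates the two ends of the step? For the optimised structures themselves, the computed value is a -21.4 kcal/mol reaction energy at B3LYP-D3(BJ)/def2-SVP in the gas phase, in electronic energy, between the reactant and the product, each at its lowest located minimum. The first single point yields a -21.9 kcal/mol reaction energy at B3LYP-D3(BJ)/6-31G(d)//B3LYP-D3(BJ)/def2-SVP in the gas phase, in electronic energy, between the reactant and the product, each at its lowest located minimum. Next comes a -29.2 kcal/mol reaction energy at M06-2X/6-31G(d)//B3LYP-D3(BJ)/def2-SVP in the gas phase, in electronic energy, between the reactant and the product, each at its lowest located minimum. The third single point has a -22.6 kcal/mol reaction energy at PBE0-D3(BJ)/def2-TZVP//B3LYP-D3(BJ)/def2-SVP in the gas phase, in electronic energy, between the reactant and the product, each at its lowest located minimum. The fourth has a -21.6 kcal/mol reaction energy at ωB97X-D/6-311+G(d,p)//B3LYP-D3(BJ)/def2-SVP in the gas phase, in electronic energy, between the reactant and the product, each at its lowest located minimum.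

How far does each barrier stand from the value at the level of the geometry? Beginning with the second single point, set against B3LYP-D3(BJ)/def2-SVP, M06-2X/6-31G(d)//B3LYP-D3(BJ)/def2-SVP moves the barrier, counted from the reactant at its lowest located minimum, by 0.0 kcal/mol: the two values count as about the same; both barriers are in electronic energy in the gas phase. For the third single point, set against B3LYP-D3(BJ)/def2-SVP, PBE0-D3(BJ)/def2-TZVP//B3LYP-D3(BJ)/def2-SVP raises the barrier, counted from the reactant at its lowest located minimum, by 1.1 kcal/mol; both barriers are in electronic energy in the gas phase. For the fourth, set against B3LYP-D3(BJ)/def2-SVP, ωB97X-D/6-311+G(d,p)//B3LYP-D3(BJ)/def2-SVP moves the barrier, counted from the reactant at its lowest located minimum, by 1.0 kcal/mol: the two values count as about the same; both barriers are in electronic energy in the gas phase.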